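Which bonds are made and broken in `[H]/N=[C:4]1/CO[C@H:3](C)[O:7]1>>[H]/N=[CH:4]/CO[C:3](C)=[O:7]`, and how does the barrier of this step stand between two kinds of calculation and among the steps of its class? The steps of one class all share one pattern of changing bonds between the same elements; in this step a carbon-hydrogen bond forms, a carbon-hydrogen bond breaks, a carbon-oxygen bond breaks and a carbon-oxygen single bond becomes a double bond; the members are steps that start from one molecule, taken from two public data sets and computed anew. Membership goes by the changing bonds and by which of them share an atom, not by what else the molecule bears; the largest member has 9 non-hydrogen atoms.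

The bonds to be made and broken are these: C4-H3 forms, C3-H3 breaks, C4-O7 breaks, and C3-O7 rises to a double bond. The reactant is a five-membered ring of C3, O7, C4, a methylene carbon and an unlabelled oxygen atom. C3 is the acetal carbon: it lies between the two ring oxygens, bears a methyl group and H3, and is a stereocentre as drawn. C4 stands between O7 and the methylene carbon and carries an exocyclic double bond to an imine nitrogen, which bears one hydrogen. H3 has to pass from C3 to C4, the neighbour of C3 across O7. At the saddle point, C3, H3, C4 and O7 form a ring of four atoms. The product is an open chain: C3 is the carbonyl carbon of an acetate ester, with O7 as its carbonyl oxygen, and C4 is an imine carbon bearing the former H3, joined through the methylene carbon to the ester oxygen.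

Gas phase, electronic energies, barriers from the minimum at the reactant end of the path; the geometries come from B3LYP-D3(BJ)/def2-SVP. This step's barrier reads 80.5 kcal/mol at B3LYP-D3(BJ)/def2-SVP and 83.0 kcal/mol at ωB97M-V/def2-TZVP, a move by +2.5 kcal/mol. In its class, 64 steps computed alike, the same change comes to +2.5 kcal/mol in the median and to between +1.3 kcal/mol and +4.9 kcal/mol in eight of ten: this step lies inside that span. For a next step of this class computed alike, add the class's median to its barrier at B3LYP-D3(BJ)/def2-SVP and allow 2.4 kcal/mol either way for the barrier at ωB97M-V/def2-TZVP: eight of ten or more of the counted steps lay inside. Left as it stands, this step's 80.5 kcal/mol at B3LYP-D3(BJ)/def2-SVP lies 2.5 kcal/mol from its barrier at ωB97M-V/def2-TZVP; adding the median gives 83.0 kcal/mol and leaves 0.0 kcal/mol: within the allowance. This step is itself among the 64 steps counted.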